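Picture yourself in the forecaster's seat. What could it see? The two drawn molecules, the product, the list of bonds that change, and the method to be used. What was hidden from it? Every energy, every length and every bond order of the calculation.

Start with the drawing, as it did. Partner A is `N[CH:3]=[O:5]`, which bears C3 and O5, and partner B is `C=[CH:6][NH:9]C`, which bears C6 and N9. In the product `C=[CH:6][O:5][C@H:3](N)[NH:9]C` the nitrogen sits on the former carbonyl carbon and the oxygen sits on the vinyl carbon. Read the bonds off one by one: N9-C3 forms, C6-O5 forms, N9-C6 breaks, and C3-O5 drops to a single bond. At the transition state the reacting atoms form a ring of four atoms.

How did the reasoning go from there? The forecaster reasoned that an exchange through so small a ring would have poor orbital overlap and would therefore be costly. It thought that the lone pair on the enamine nitrogen would lend the bond to the vinyl carbon some double-bond character, so that this bond should be hard to break. The forecaster argued that the amino group on the carbonyl carbon would make that carbon a poorer target for attack, and that bending it into a tetrahedral centre would cost extra. It reasoned that the bond count would stay roughly level across the step, so that no pull from the product side should help. As for geometry, the forecaster expected the new carbon-oxygen bond and the departing carbon-nitrogen bond to be stretched to about the same degree. It thought that the departing bond would be slightly the longer of the two since it would start out short. A balanced saddle point, central along the path, was what it expected.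

Now you turn to the optimised saddle point itself, beginning with the geometry. Where does the oxygen stand relative to the vinyl carbon? The optimised structure has C6-O5 at 1.71 Å at the transition state. The forecast of 1.90 Å for C6-O5 was 0.19 Å too long. And the bond that has to go? It starts with N9-C6 at 1.37 Å at the reactant end of the path, and the saddle point shows N9-C6 at 1.67 Å at the transition state. On that distance, the forecast of 1.95 Å for N9-C6 was 0.28 Å too long. The remaining new bond of the ring is found with N9-C3 at 1.55 Å.

Lengths are one measure of progress; you can also ask how much bonding is in place. A word on definitions: by bond order is meant the Wiberg bond order in the IAO basis, by charge the IAO charge, at B3LYP-D3(BJ)/def2-SVP. In these terms N9-C3 has covered 81% of the way to its product bond order at the transition state, while C6-O5 has covered 52% of the way to its product bond order and N9-C6 has covered 43% of the way to its product bond order. Which motion carries the system over the top? The saddle point has a single imaginary frequency of 605i cm-1, and within that mode C6-O5 makes up 52% of the stretching of the three forming and breaking bonds in the imaginary mode, N9-C6 makes up 41% of the stretching of the three forming and breaking bonds in the imaginary mode and N9-C3 makes up 7% of the stretching of the three forming and breaking bonds in the imaginary mode. Averaging the progress, on average the three forming and breaking bonds stand at 59% of their change in bond order at the transition state. Concerning the place of the saddle point on the path, the blind forecast that the transition state would be central holds: the saddle point is central.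

That leaves the height. You need a convention here: barriers are counted from the separated molecules; unless something else is named they are given in electronic energy, in the gas phase, at ωB97M-V/def2-TZVP//B3LYP-D3(BJ)/def2-SVP. What does each molecule pay to reach its shape in the ring? The split of the energy says that the 40.1 kcal/mol of electronic energy to distort partner A, the 41.4 kcal/mol of electronic energy to distort partner B and the electronic interaction energy of -19.3 kcal/mol between them add up to the barrier of 62.2 kcal/mol in electronic energy above the separated molecules at B3LYP-D3(BJ)/def2-SVP in the gas phase. A check with another functional yields a barrier of 60.8 kcal/mol in electronic energy above the separated molecules at M06-2X/def2-TZVP//B3LYP-D3(BJ)/def2-SVP in the gas phase. The reference method arrives at a barrier of 60.2 kcal/mol in electronic energy above the separated molecules at ωB97M-V/def2-TZVP//B3LYP-D3(BJ)/def2-SVP in the gas phase. Set against this figure, the blind forecast of 48.0 kcal/mol for the barrier in electronic energy above the separated molecules at ωB97M-V/def2-TZVP//B3LYP-D3(BJ)/def2-SVP in the gas phase was 12.2 kcal/mol too low.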